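Two bonds have to be made in `COC(=O)[c:3]1o[cH:8][cH:2][cH:4]1.C1COC([CH:7]=[O:6])O1>>COC(=O)[C@@:3]12O[C@@H:8]([CH:2]=[CH:4]1)[O:6][C@H:7]2C1OCCO1`: C3-C7 forms and C8-O6 forms. No bond breaks outright, but C3-C4 drops to a single bond, C2-C8 drops to a single bond, C7-O6 drops to a single bond and C4-C2 rises to a double bond. As drawn, from left to right, this step is a hetero-Diels-Alder reaction of a diene with a heterodienophile. At the transition state the reacting atoms form a ring of six atoms, and the arrangement is endo.

A sceptic stops at the phrase "the barrier". How high is it, and what exactly is being counted? Which kind of energy is meant, from which zero, by which method, in which surroundings? Those choices have to be named before any figure can mean anything. Here the level is ωB97M-V/def2-TZVP//B3LYP-D3(BJ)/def2-SVP in the gas phase, the energies are given in electronic energy and a barrier is counted from the separated molecules, unless something else is named. The saddle point then has a barrier of 21.2 kcal/mol at ωB97M-V/def2-TZVP//B3LYP-D3(BJ)/def2-SVP in the gas phase, in electronic energy, above the separated molecules.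

What has to be known next is what the vibrations add. With zero-point energy included, the calculation arrives at a barrier of 22.8 kcal/mol at ωB97M-V/def2-TZVP//B3LYP-D3(BJ)/def2-SVP in the gas phase, in electronic energy with zero-point energy, above the separated molecules. The enthalpy of activation is the enthalpy difference between the saddle point and the separated reactants, the heat taken up at constant pressure in reaching the saddle point. For this step the enthalpy figure is a barrier of 22.0 kcal/mol at ωB97M-V/def2-TZVP//B3LYP-D3(BJ)/def2-SVP in the gas phase, in enthalpy, above the separated molecules. What happens on passing to free energy? That move brings a barrier of 36.9 kcal/mol at ωB97M-V/def2-TZVP//B3LYP-D3(BJ)/def2-SVP in the gas phase, in free energy (harmonic, 1 atm), above the separated molecules. The low modes are a choice of their own, and the alternative treatment brings a barrier of 37.4 kcal/mol at ωB97M-V/def2-TZVP//B3LYP-D3(BJ)/def2-SVP in the gas phase, in free energy (low modes after Grimme, 1 atm), above the separated molecules. And the standard state? The calculation has a barrier of 35.0 kcal/mol at ωB97M-V/def2-TZVP//B3LYP-D3(BJ)/def2-SVP in the gas phase, in free energy (harmonic, 1 M), above the separated molecules and, for the other treatment of the low modes, a barrier of 35.6 kcal/mol at ωB97M-V/def2-TZVP//B3LYP-D3(BJ)/def2-SVP in the gas phase, in free energy (low modes after Grimme, 1 M), above the separated molecules.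

Now the method has to be questioned. What happens when the geometries stay and only the energy evaluation is exchanged? Keeping the structures of the saddle point and of the minima on both sides as B3LYP-D3(BJ)/def2-SVP gave them, the barrier in electronic energy above the separated molecules in the gas phase is 19.8 kcal/mol at B3LYP-D3(BJ)/def2-SVP, 28.8 kcal/mol at B3LYP/6-31G(d), 20.4 kcal/mol at ωB97X-D/def2-SVP, 25.6 kcal/mol at ωB97X-D/def2-TZVP and 21.2 kcal/mol at ωB97M-V/def2-TZVP. Each of these can be set against the method that supplied the geometries. From B3LYP-D3(BJ)/def2-SVP to B3LYP/6-31G(d)//B3LYP-D3(BJ)/def2-SVP the barrier, counted from the separated molecules, rises by 9.0 kcal/mol; both barriers are in electronic energy in the gas phase. From B3LYP-D3(BJ)/def2-SVP to ωB97X-D/def2-SVP//B3LYP-D3(BJ)/def2-SVP the barrier, counted from the separated molecules, moves by 0.6 kcal/mol: the two values count as about the same; both barriers are in electronic energy in the gas phase. From B3LYP-D3(BJ)/def2-SVP to ωB97X-D/def2-TZVP//B3LYP-D3(BJ)/def2-SVP the barrier, counted from the separated molecules, rises by 5.8 kcal/mol; both barriers are in electronic energy in the gas phase.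

One question about the surroundings is left: what does a continuum around the molecules do to the barrier? At B3LYP-D3(BJ)/def2-SVP, in electronic energy, a conductor-like polarizable continuum model of acetonitrile in place of the gas phase moves the barrier, counted from the separated molecules, by 0.3 kcal/mol: the two values count as about the same. At B3LYP-D3(BJ)/def2-SVP, in electronic energy, the SMD (solvation model based on density) continuum model of acetonitrile in place of the gas phase moves the barrier, counted from the separated molecules, by 0.1 kcal/mol: the two values count as about the same. At B3LYP-D3(BJ)/def2-SVP, in electronic energy, a conductor-like polarizable continuum model of toluene in place of the gas phase moves the barrier, counted from the separated molecules, by 0.2 kcal/mol: the two values count as about the same. At B3LYP-D3(BJ)/def2-SVP, in electronic energy, the SMD (solvation model based on density) continuum model of toluene in place of the gas phase moves the barrier, counted from the separated molecules, by 0.7 kcal/mol: the two values count as about the same.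

Where does the step lead? The step has a reaction energy of 7.0 kcal/mol at ωB97M-V/def2-TZVP//B3LYP-D3(BJ)/def2-SVP in the gas phase, in electronic energy, between the minima at the two ends of the path. The calculation also has a reaction energy of 14.9 kcal/mol at B3LYP-D3(BJ)/def2-SVP in the gas phase, in electronic energy, between the minima at the two ends of the path.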